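Which bonds are made and which are lost in `C[C:2]#[N+:1][O-:4].c1ccc([C:7](c2ccccc2)=[S:6])cc1>>C[C:2]1=[N:1][O:4][C:7](c2ccccc2)(c2ccccc2)[S:6]1`, and what does the calculation have to say about this step?

Two bonds have to be made: C2-S6 and O4-C7. No bond has to break outright, and neither partner loses an atom. What gives way on the left-hand side is multiple bonding: C2-N1 is drawn triple there and double on the right, and S6-C7 drops to a single bond. The step drawn here, read from left to right, is a 1,3-dipolar cycloaddition of a nitrile oxide to a thiocarbonyl group.

Let us take the molecules one at a time. In the nitrile oxide, the reacting chain runs from C2 through N1 to O4, and a methyl group on C2 is its one substituent. N1 carries a formal positive charge and O4 a formal negative charge, on neighbouring atoms. The second molecule is a thioketone: S6 is doubly bonded to C7, and C7 bears two phenyl rings.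

The right-hand side is a single neutral molecule, a five-membered ring built from C2, N1, O4, C7 and S6, with no formal charges left. C7 now has four single bonds: to O4, to S6 and to the two phenyl rings. S6, a terminal atom on the left, has become a ring sulfur with two carbon neighbours. O4, which had one neighbour, now links N1 to C7. The methyl group stands on C2, the ring carbon that carries the double bond to N1.

Reaction energies are differences between the separate, relaxed molecules of the two sides; all energies are electronic energies in the gas phase; the geometries come from B3LYP-D3(BJ)/def2-SVP and stay the same at both levels. For this step the calculation gives a reaction energy of -37.7 kcal/mol at M06-2X/def2-TZVP and of -42.4 kcal/mol at ωB97M-V/def2-TZVP: the reaction energy shifts by -4.7 kcal/mol. In this class, with 71 steps counted, the median shift is -3.2 kcal/mol and eight of ten fall between -4.5 kcal/mol and -2.2 kcal/mol; this step is among those counted and lies under that span. On a further step of the class, the reaction energy at ωB97M-V/def2-TZVP is estimated as the one at M06-2X/def2-TZVP less 3.2 kcal/mol, with a margin of 1.3 kcal/mol, as far as that span reaches from the median; such a margin covers the move from one level to the other and says nothing of the error left at the second. On this step: -37.7 kcal/mol less 3.2 kcal/mol gives -40.9 kcal/mol, where ωB97M-V/def2-TZVP gives -42.4 kcal/mol, a gap of 1.5 kcal/mol, outside the margin.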